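`CC(C)/[N:1]=[C:8](\C)[CH:5]=[C:9](C)[CH3:2]`

One bond has to be made, H2-N1, and one broken, H2-C2, in the reaction `CC(C)/[N:1]=[C:8](\C)[CH:5]=[C:9](C)[CH3:2]>>CC(C)[NH:1]/[C:8](C)=[CH:5]\[C:9](C)=[CH2:2]`. As drawn, from left to right, this step is a [1,5] sigmatropic shift of hydrogen from a methyl group, cis to the imine carbon and facing the lone pair of nitrogen, to the nitrogen of a 1-azadiene, giving a dienamine. The reactant `C[C:9]([CH3:2])=[CH:5]/[C:8](C)=[N:1]/C(C)C` is an uncharged open chain in which an imine and a carbon-carbon double bond are linked through the single bond C5-C8. N1 bears an isopropyl group and no hydrogen, and it is double-bonded to C8. C8 bears a methyl group and is linked to C5, a carbon with one hydrogen. C5 is double-bonded to C9, which bears two methyl groups: one is unlabelled, and the other is C2, whose three hydrogens include H2. In the drawing, C8-N1 drops to a single bond, C5-C8 rises to a double bond, C9-C5 drops to a single bond and C2-C9 rises to a double bond. The product `[CH2:2]=[C:9](C)/[CH:5]=[C:8](/C)[NH:1]C(C)C` is an uncharged open chain in which N1 now bears the former H2 and C2 is a methylene end with two hydrogens. Barriers from the reactant at its lowest located minimum, in electronic energy, in the gas phase, on geometries optimised at B3LYP-D3(BJ)/def2-SVP. -0.7 kcal/mol: by so much this step's barrier moves from B3LYP/def2-SVP, 24.4 kcal/mol, to B3LYP-D3(BJ)/def2-SVP, 23.7 kcal/mol. The moves of 193 steps computed alike in its class have the median -0.7 kcal/mol; between -1.4 kcal/mol and -0.4 kcal/mol fall eight of ten moves: this step lies inside that span. For a next step of this class computed alike, add the class's median to its barrier at B3LYP/def2-SVP and allow 0.7 kcal/mol either way for the barrier at B3LYP-D3(BJ)/def2-SVP: of the steps counted, eight of ten or more bear that out. If nothing is added, this step's barrier at B3LYP/def2-SVP is 0.7 kcal/mol off the one at B3LYP-D3(BJ)/def2-SVP; the sum comes to 23.7 kcal/mol with the median, 0.0 kcal/mol away: within the allowance. This step does not belong to the 193 steps counted.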